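`C=[CH:9]O.C=[C:8](C)[O:7]C`

Four atoms make up the ring at the saddle point of this step: C9, H9, O7 and C8, in that sequence round the ring.

Which reaction holds that ring? The step as drawn is `C=[CH:9]O.C=[C:8](C)[O:7]C>>C[OH:7].C=[C:9](O)[C:8](=C)C`.

In this step, as in every member of its class, a carbon-carbon bond forms, a hydrogen-oxygen bond forms, a carbon-hydrogen bond breaks and a carbon-oxygen bond breaks; the members are steps that start from two molecules, all from a public data set and recomputed here.

Of a structure only the changing bonds, and which of them have an atom in common, decide on membership; 10 non-hydrogen atoms is the largest member's size.

What are the two molecules that meet? The first is ethenol, an enol of two carbons. Its C9 carries the hydroxyl group, the hydrogen H9 and a double bond to a methylene end. The second is the methyl ether of an enol. Its C8 carries a methyl group, the oxygen O7 and a double bond to a methylene end, and O7 carries a further methyl group. C9 and C8 are each the substituted carbon of a carbon-carbon double bond, and H9 is the one hydrogen among the reacting atoms.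

Which bonds change, and between which atoms? In the enol, C9-H9 breaks. In the ether, C8-O7 breaks. Between the two molecules, C8-C9 forms, joining the two substituted carbons, and O7-H9 forms, joining the ether oxygen to the hydrogen of the enol.

What comes out? O7, with its methyl group and now the former H9, is methanol. The other product is a diene: C9 now bears the hydroxyl group, its methylene end and C8, and C8 bears its methyl group, its methylene end and C9.

The two barriers are taken from the separated molecules; one level serves throughout, B3LYP-D3(BJ)/def2-SVP, for geometries and harmonic frequencies too; free energies are for ideal gases at 1 atm each, 298.15 K; in this class two molecules meet at the saddle point.

A Gibbs free energy of activation adds to the electronic barrier the changes in zero-point energy, thermal enthalpy and, times minus the temperature, entropy.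

A correction of +7.5 kcal/mol leads from this step's barrier of 81.6 kcal/mol in electronic energy to 89.1 kcal/mol in free energy.

At the saddle point the two partners travel and tumble as one body; the free motion that is lost shows in the entropy term, +11.5 kcal/mol by itself.

Four in five of 71 counted steps of the class show a correction from +6.4 kcal/mol to +9.4 kcal/mol, median +8.2 kcal/mol; this step's correction lies inside that range.

On a further step of the class add 8.2 kcal/mol to the electronic barrier and keep a margin of 1.8 kcal/mol: that held in at least four of five counted steps.

Applied here the rule yields 89.8 kcal/mol, the calculation 89.1 kcal/mol; that leaves 0.7 kcal/mol, which is inside the margin.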